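`[CH:6]#[N+:1][CH2-:3].Clc1ccc(C[C:2]#[CH:7])cc1`

Which bonds have to be made and which broken among C6, C2, C3 and C7? The reaction as drawn is `[CH:6]#[N+:1][CH2-:3].Clc1ccc(C[C:2]#[CH:7])cc1>>Clc1ccc(C[C:2]2=[CH:7][CH2:3][N:1]=[CH:6]2)cc1`. The step drawn here, read from left to right, is a 1,3-dipolar cycloaddition of a nitrile ylide to an alkyne.

What are the two molecules on the left? The nitrile ylide is a chain of three heavy atoms: the terminal carbon C6 is triply bonded to N1, and N1 is singly bonded to the methylene carbon C3. N1 carries the formal plus charge and C3 the formal minus charge. In the alkyne, the terminal carbon C7 is triply bonded to C2, and C2 bears a methylene group linked to a benzene ring, with a chlorine para to that link.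

What is new on the right? C6-C2 forms and C3-C7 forms, each a new bond between the two molecules. The product holds a new five-membered ring of one nitrogen and four carbons.

What is gone? No bond is drawn as broken outright. C2-C7 is a double bond in the product, the carbon-nitrogen triple bond of the ylide is a double bond there too, and the formal charges are absent.

What sits at the ends of the new bonds? C2 has no hydrogen, C6 and C7 have one each, and C3 has two.

Both levels are run on one set of geometries, from B3LYP-D3(BJ)/def2-SVP; each reaction energy is taken between the separate, relaxed molecules of the two sides; the energies are electronic, in the gas phase. This step's reaction energy reads -92.9 kcal/mol at B3LYP-D3(BJ)/def2-SVP and -95.7 kcal/mol at ωB97M-V/def2-TZVP; the shift is -2.8 kcal/mol. Within the class, over 296 counted steps, the shift has a median of -2.9 kcal/mol, eight of ten from -4.5 kcal/mol to -2.2 kcal/mol; this step, one of those counted, lies inside that span. For a further step in this class, take 2.9 kcal/mol off the value at B3LYP-D3(BJ)/def2-SVP, and the result estimates its reaction energy at ωB97M-V/def2-TZVP, give or take 1.6 kcal/mol, that span's farthest reach from its median; it is the shift's spread that the margin measures: how near either level comes to the true value is another matter. For this step the rule yields -92.9 kcal/mol less 2.9 kcal/mol, that is -95.8 kcal/mol; the calculation at ωB97M-V/def2-TZVP has -95.7 kcal/mol, 0.1 kcal/mol away, inside the margin.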